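`[CH:7]#[N+:6][S-:4].CC(C)O[CH:3]=[C:8](C)C`

The bonds C7-C3 and S4-C8 have to be made, and none has to be broken outright, in `[CH:7]#[N+:6][S-:4].CC(C)O[CH:3]=[C:8](C)C>>CC(C)O[C@H:3]1[CH:7]=[N:6][S:4][C:8]1(C)C`. The step drawn here, read from left to right, is a 1,3-dipolar cycloaddition of a nitrile sulfide to an alkene. The nitrile sulfide `[CH:7]#[N+:6][S-:4]` is a chain of three heavy atoms: C7 carries one hydrogen and a triple bond to N6, N6 bears the formal positive charge, and the terminal S4 bears the formal negative charge. The alkene `C[C:8](C)=[CH:3]OC(C)C` has its double bond between C3 and C8. C3 carries one hydrogen and the oxygen of an isopropoxy group, and C8 carries two methyl groups. The new bond C7-C3 joins the carbon end of the nitrile sulfide to the oxygen-bearing alkene carbon, and the new bond S4-C8 joins its sulfur end to the carbon with the two methyl groups. In the product `CC(C)O[C@H:3]1[CH:7]=[N:6][S:4][C:8]1(C)C`, the atoms C3, C7, N6, S4 and C8 make up a ring of five atoms, and neither formal charge remains. C3-C8 drops to a single bond, and C7-N6, triple in the nitrile sulfide, is drawn as a double bond. C3 is drawn as a stereocentre in the product. Barriers are told in electronic energy, at B3LYP-D3(BJ)/def2-SVP; no structure was relaxed in a solvent model: each such model acts on the gas-phase geometries as they are; barriers are heights above the separated molecules. The barrier of this step is 9.7 kcal/mol in the gas phase, 11.3 kcal/mol in a conductor-like polarizable continuum model of acetonitrile; that makes a shift of +1.6 kcal/mol. Among the steps counted for the class, 570 in all, the barrier shifts by a median of +2.6 kcal/mol, in eight of ten steps by +1.7 kcal/mol to +4.4 kcal/mol; this step, itself counted, lies below that span. Should a further step of the class come up, add 2.6 kcal/mol to its barrier in the gas phase to estimate the one in the conductor-like model of acetonitrile; that estimate has a margin of 1.8 kcal/mol (so far does the span reach from its median); that margin is on the change of medium alone; more than half of the median shift is margin here (1.8 kcal/mol of 2.6 kcal/mol): the direction carries to a further step, the size much less so. For the step at hand, 9.7 kcal/mol plus 2.6 kcal/mol gives 12.3 kcal/mol, beside 11.3 kcal/mol computed in the conductor-like model of acetonitrile; the two lie 1.0 kcal/mol apart, inside the margin; with nothing added the gap would be 1.6 kcal/mol; the margin goes by the span's longer side, so a step past the end that lies nearer the median may still be inside it.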